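`O=[S@:7]1[CH2:3][C:1](c2ccccn2)=[CH:8][CH2:4][O:5]1`

How far along its path does the saddle point of this step lie, and where does that place the step among the others of its class?

The ring of atoms in which the bonds change runs from S7 through C3, C1, C8, C4 and O5 back to S7, in the reaction `O=[S@:7]1[CH2:3][C:1](c2ccccn2)=[CH:8][CH2:4][O:5]1>>O=[S:7]=[O:5].c1ccc([C:1](=[CH2:3])[CH:8]=[CH2:4])nc1`. The step drawn here, read from left to right, is a retro-hetero-Diels-Alder loss of sulfur dioxide from a sultine to a diene. The reactant `O=[S@]1CC(c2ccccn2)=CCO1` is the sultine, a ring of six members as drawn, made up of one sulfur, one oxygen and four carbons. The products are sulfur dioxide, `O=S=O`, and the diene `C=CC(=C)c1ccccn1`.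

Now the atoms one by one. S7 carries an exocyclic oxygen and is a stereocentre as drawn. That exocyclic oxygen stays on sulfur and becomes one of the two oxygens of sulfur dioxide. O5 is the other one, and in the reactant it links S7 to C4. C3 is a methylene group between S7 and C1. C4 is a methylene group between C8 and O5. C1 and C8 share the carbon-carbon double bond of the ring. C8 carries one hydrogen. C1 carries the pyridyl group, joined through the pyridine carbon next to the ring nitrogen, and this group stands on C1 in the diene as well.

Two bonds break: C3-S7 breaks, and C4-O5 breaks. No bond forms between atoms that are apart in the reactant, and the other four changes are changes of order. C3-C1 rises to a double bond. C8-C4 rises to a double bond. O5-S7 rises to a double bond. C1-C8 drops to a single bond. S7 and O5 leave as sulfur dioxide, and the four carbons C3, C1, C8 and C4 remain as the chain of the diene. At the saddle point the reacting atoms form a ring of six atoms, exo in shape.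

Counted from the minimum at the reactant end of the path, the energies are electronic, at B3LYP-D3(BJ)/def2-SVP in the gas phase; how far a bond has come is measured by the share made of its change in Wiberg bond order from end to end of the path. 19.6 kcal/mol up to the saddle point, +7.3 kcal/mol from end to end of the path. The saddle point has C3-S7 at 2.25 Å (bond order 0.44) and C4-O5 at 2.01 Å (bond order 0.37). There the two breaking bonds have come 55% of their way on the mean; in its class, 134 steps computed alike, the median is 55% and eight of ten lie between 52% and 57%: this step lies inside that span. Halved at the median of their reaction energies, +6.8 kcal/mol, these steps show a median of 54% at the saddle points of the less uphill half and of 56% in the other half: in this class the bonds have come less far at the saddle points of the less uphill steps; this step is of the more uphill half. Three classes, computed alike and ordered by their median reaction energies, each with that median and, behind it, the median of how far the bonds have come at its saddle points: 3,898 steps of the kind a Diels-Alder reaction: -35.0 kcal/mol, 35%; 84 steps of the kind a transfer of two hydrogens from formic acid to an imine, drawn as one step: -19.2 kcal/mol, 50%; this step's own class, 134 steps: +6.8 kcal/mol, 55%. On a next step of this step's class allow for 3 points to either side of the class's median: eight of ten or more of its steps lie within that; less far the less uphill that next step is.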